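On seeing `CO` and `[H]/N=C/CO`, the forecaster pictured an exchange of two single bonds around a small ring of reacting atoms. The drawn structures give the frame for this. In the labelled reaction, `C[OH:9].[H]/N=[CH:1]/[CH2:3]O>>O[CH3:3].[H]/N=[CH:1]/[O:9]C`, O9 carries H9 in one reactant, and C1 is bonded to C3 in the other. In the products, `CO` and `[H]/N=[CH:1]/[O:9]C`, the former H9 sits on C3 and O9 sits on C1. Four bonds change between the two sides: C3-H9 forms, C1-O9 forms, O9-H9 breaks and C3-C1 breaks. The four reacting atoms make up a ring of four at the transition state.

The forecaster reasoned that a hydrogen handed to carbon is the costliest kind of hydrogen transfer in a closed-shell step. It reasoned that the four-membered arrangement would force all four changing bonds into an awkward geometry. In the forecaster's view the carbon-carbon bond was an ordinary single bond, and it thought that the hydroxyl group on C3 would give the departing carbon only mild help. The forecaster thought that the imine nitrogen could take up some electron density as O9 approaches C1, and it expected this to soften the addition part alone. It reasoned that no second alcohol molecule would be at hand to pass the hydrogen on. From these points the forecaster concluded that the barrier should be high, and it committed to one value.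

On the position of the transition state, the forecaster argued that the bonds made and the bonds given up should roughly balance. It expected the oxygen lone pair in the product to gain some conjugation with the carbon-nitrogen double bond. The forecaster inferred that the step should be close to thermoneutral and the transition state central. For the geometry, it expected C1-O9 to be partially made, and it expected C3-H9 to be advanced but still long.

Now the calculation. On the geometry of the four-membered ring, the saddle point shows C3-H9 at 1.49 Å and C1-O9 at 1.65 Å and O9-H9 at 1.16 Å and C3-C1 at 2.07 Å at the transition state. For what follows on bonding, the charges are IAO charges and the bond orders are of Wiberg's kind, in the IAO basis, at B3LYP-D3(BJ)/def2-SVP on the data set's geometries. On how far the two forming bonds have come: C3-H9 has made 29% of its change in bond order at the transition state, and C1-O9 has made 57% of its change in bond order. On the two breaking bonds: O9-H9 has made 48% of its change in bond order, and C3-C1 has made 58% of its change in bond order. Over the whole ring, the four forming and breaking bonds have made 48% of their change in bond order on average. Two comparisons can be stated for C3-H9: at the transition state, C3-H9 is less advanced than C1-O9, and at the transition state, C3-H9 is less advanced than C3-C1. For the two bonds at C1, C3-C1 and C1-O9 are about equally far along at the transition state. The charges at the two atoms that exchange the hydrogen's partner come out as -0.24 e on C3 at the transition state and -0.37 e on O9.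

The question of height needs a convention: the level is B3LYP-D3/TZVP in the gas phase and the energies are given in electronic energy, unless something else is named; a barrier is counted from the separate reactants, each as the data set optimised it on its own. The RGD1 data set reports no path followed from this saddle point at a DFT level; it assigned the saddle point to this reaction with a trained classifier; the energies, at B3LYP-D3/TZVP, are the set's own, and the bond orders and charges are ours, at B3LYP-D3(BJ)/def2-SVP on the set's geometries. The calculation gives a barrier of 79.2 kcal/mol in electronic energy at B3LYP-D3/TZVP in the gas phase (above the separate reactants, each as the data set optimised it on its own). For the balance of the two sides it gives a reaction energy in electronic energy at B3LYP-D3/TZVP in the gas phase (between the molecules of the two sides, each as the data set optimised it on its own) that comes to -3.8 kcal/mol. For the back reaction it gives an 83.0 kcal/mol reverse barrier in electronic energy at B3LYP-D3/TZVP in the gas phase (above the separate products, each as the data set optimised it on its own).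

The verdicts can be taken item by item. On the barrier: the blind forecast of 55.0 kcal/mol for the barrier in electronic energy at B3LYP-D3/TZVP in the gas phase (above the separate reactants, each as the data set optimised it on its own) lies 24.2 kcal/mol under the calculated value. On the position of the transition state: the blind forecast that the transition state would be central holds: the transition state is central. On the carbon-hydrogen distance: the blind forecast of 1.40 Å for C3-H9 at the transition state is 0.09 Å shorter than the calculated value and counts as a hit. On the carbon-oxygen distance: the forecast of 1.90 Å for C1-O9 is 0.25 Å longer than the calculated value.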